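How can one saddle point have several barriers, and which of them is "the barrier" of this step?

Let us begin with the molecules as drawn: `C/[CH:2]=[N+:9](/C)[O-:4].c1ccc(N=[C:6]=[S:3])cc1>>C[C@@H:2]1[N:9](C)[O:4][S:3]/[C:6]1=N\c1ccccc1`. In the left partner, C2 carries a methyl group and a hydrogen and is double-bonded to N9. N9 carries a second methyl group and the oxygen O4, with a positive charge on N9 and a negative charge on O4. In the other partner, C6 stands between S3 and a nitrogen that bears a phenyl ring, with a double bond to each. Two bonds form, C2-C6 and O4-S3. C2-N9 drops to a single bond, and C6-S3 drops to a single bond. The product holds a five-membered ring of two carbons, a sulfur, an oxygen and a nitrogen. The nitrogen with the phenyl ring stays outside that ring, double-bonded to C6.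

As drawn, from left to right, this step is a 1,3-dipolar cycloaddition of a nitrone to an isothiocyanate. This way round at the carbon-sulfur double bond is one of several ways in which these two partners could add: at either double bond of the isothiocyanate group, and either way round at each; calculation alone does not settle which way such partners take in an experiment.

Now to your question. A barrier is a gap in energy between a saddle point and a starting point. How high is this saddle point, then? How far does its number move when the energy is evaluated by other methods on the very same structures? And how far does it move once a solvent surrounds the molecules?

Before any number, we agree on how to count: unless something else is named, barriers are counted from the separated molecules and given in electronic energy, in the gas phase, at ωB97M-V/def2-TZVP//B3LYP-D3(BJ)/def2-SVP. Counted that way, this step has a barrier of 20.5 kcal/mol in electronic energy above the separated molecules at ωB97M-V/def2-TZVP//B3LYP-D3(BJ)/def2-SVP in the gas phase. Keep that figure in mind as the reference.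

Every other figure here belongs to the same saddle point. Let us set the methods side by side. The barrier in electronic energy above the separated molecules in the gas phase, always with the saddle point and the minima on both sides as optimised at B3LYP-D3(BJ)/def2-SVP, comes to 14.6 kcal/mol at B3LYP-D3(BJ)/def2-SVP, 19.5 kcal/mol at M06-2X/6-311+G(d,p), 17.4 kcal/mol at PBE0-D3(BJ)/def2-TZVP, 23.3 kcal/mol at ωB97X-D/def2-TZVP and 20.5 kcal/mol at ωB97M-V/def2-TZVP.

Next, measure each one against the method that produced the structures. In the calculation, from B3LYP-D3(BJ)/def2-SVP to M06-2X/6-311+G(d,p)//B3LYP-D3(BJ)/def2-SVP the barrier, counted from the separated molecules, rises by 4.9 kcal/mol; both barriers are in electronic energy in the gas phase. The second comparison runs the same way: from B3LYP-D3(BJ)/def2-SVP to PBE0-D3(BJ)/def2-TZVP//B3LYP-D3(BJ)/def2-SVP the barrier, counted from the separated molecules, rises by 2.8 kcal/mol; both barriers are in electronic energy in the gas phase. The third completes the set: from B3LYP-D3(BJ)/def2-SVP to ωB97X-D/def2-TZVP//B3LYP-D3(BJ)/def2-SVP the barrier, counted from the separated molecules, rises by 8.7 kcal/mol; both barriers are in electronic energy in the gas phase.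

The last variation is the surroundings, with two solvents, each treated by two continuum models. For the first solvent, going from the gas phase to a conductor-like polarizable continuum model of acetonitrile at B3LYP-D3(BJ)/def2-SVP, in electronic energy, raises the barrier, counted from the separated molecules, by 1.5 kcal/mol. Alongside it, going from the gas phase to the SMD (solvation model based on density) continuum model of acetonitrile at B3LYP-D3(BJ)/def2-SVP, in electronic energy, moves the barrier, counted from the separated molecules, by 0.2 kcal/mol: the two values count as about the same. Turning to the second solvent, going from the gas phase to a conductor-like polarizable continuum model of toluene at B3LYP-D3(BJ)/def2-SVP, in electronic energy, moves the barrier, counted from the separated molecules, by 0.8 kcal/mol: the two values count as about the same. Its other model stands beside that: going from the gas phase to the SMD (solvation model based on density) continuum model of toluene at B3LYP-D3(BJ)/def2-SVP, in electronic energy, moves the barrier, counted from the separated molecules, by 0.8 kcal/mol: the two values count as about the same.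

Finally, where does the step lead? The path ends with a reaction energy of 6.1 kcal/mol in electronic energy between the minima at the two ends of the path at B3LYP-D3(BJ)/def2-SVP in the gas phase. The same path carries a reaction energy of -0.8 kcal/mol in electronic energy between the minima at the two ends of the path at ωB97M-V/def2-TZVP//B3LYP-D3(BJ)/def2-SVP in the gas phase.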